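`C=C[C:2](C(=O)OC)=[N+:9]=[N-:4].C1[CH:5]=[CH:6]1`

C2-C5 and N4-C6 have to be made, and C2-N9 and C5-C6 each drop to a single bond, in `C=C[C:2](C(=O)OC)=[N+:9]=[N-:4].C1[CH:5]=[CH:6]1>>C=C[C@:2]1(C(=O)OC)[N:9]=[N:4][C@@H:6]2C[C@H:5]12`. As drawn, from left to right, this step is a 1,3-dipolar cycloaddition of a diazo compound to an alkene.

What does each molecule bring to these bonds? The left-hand partner, `C=C[C:2](=[N+:9]=[N-:4])C(=O)OC`, is an open chain. Its C2 bears a vinyl group, a methyl ester group and the diazo unit, in which N9 is bonded to C2 and N4 is the terminal nitrogen. As drawn, N9 carries the formal positive charge and N4 the formal negative charge. The other partner, `[CH:6]1=[CH:5]C1`, is cyclopropene: a ring of three carbons, C5, C6 and a methylene carbon. C5 and C6 are joined by the double bond, and each bears one hydrogen.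

Which atom meets which? C2 bonds to C5, and the terminal nitrogen N4 bonds to C6. The diazo unit is thus joined to the alkene at both of its ends.

Does any bond break outright? None does: every pair of atoms bonded on the left is still bonded on the right.

What is new in the product? The product, `C=C[C@:2]1(C(=O)OC)[N:9]=[N:4][C@@H:6]2C[C@@H:5]21`, holds a ring of five atoms, C2, N9, N4, C6 and C5, fused to the three-membered ring along C5-C6. C2 now bears the vinyl group, the ester group, N9 and C5, and the two nitrogens carry no formal charge. The drawing fixes the configuration at C2, C5 and C6.

Counted from the separated molecules: electronic energies, gas phase, geometries from B3LYP-D3(BJ)/def2-SVP throughout. 16.3 kcal/mol at B3LYP/def2-SVP, 8.2 kcal/mol at B3LYP-D3(BJ)/def2-SVP: this step's barrier moves by -8.1 kcal/mol between the two. The 633 steps of its class computed alike show -8.4 kcal/mol in the median for that change, eight of ten between -10.2 kcal/mol and -6.8 kcal/mol: this step lies inside that span. The barrier at B3LYP/def2-SVP with the class's median added came within 1.8 kcal/mol of the barrier at B3LYP-D3(BJ)/def2-SVP in eight of ten or more of these steps: allow for as much on a next step of the class. This step's own sum, 7.9 kcal/mol, misses its barrier at B3LYP-D3(BJ)/def2-SVP by 0.3 kcal/mol: within the allowance.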